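Start with what you can read off the drawing: `N#CC[N:2]=[N+:8]=[N-:6].c1cc([C:3]#[CH:7])ccn1>>N#CC[n:2]1[n:8][n:6][c:3](-c2ccncc2)[cH:7]1`. What sits on the reacting atoms? On the left, N2 carries a methylene group, and that methylene group carries a cyano group. N6 is the free end of the azide, with N8 between the two. On the alkyne, C3 carries a pyridine ring and C7 carries a hydrogen. Two bonds form, N2-C7 and N6-C3. The product on the right holds a new five-membered ring. The step drawn here, read from left to right, is a 1,3-dipolar cycloaddition of an azide to an alkyne.

How high should the climb be? The forecaster reasoned that the azide would have to bend and the alkyne would have to distort to reach the bonding geometry. It thought that these distortion costs would dominate the barrier. And how much energy should come out at the end? The forecaster reasoned that two pi bonds would be traded for two new sigma bonds. It expected this trade and the new ring to make the reaction strongly exothermic.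

Now you can turn to the calculation. Here the level is ωB97M-V/def2-TZVP//B3LYP-D3(BJ)/def2-SVP in the gas phase, energies are told in electronic energy and a barrier is measured from the separated molecules, save where something else is named. You start from a barrier that comes to 19.5 kcal/mol in electronic energy above the separated molecules at ωB97M-V/def2-TZVP//B3LYP-D3(BJ)/def2-SVP in the gas phase. The blind forecast of 22.0 kcal/mol for the barrier in electronic energy above the separated molecules at ωB97M-V/def2-TZVP//B3LYP-D3(BJ)/def2-SVP in the gas phase turned out 2.5 kcal/mol too high.

What happens when you change the kind of energy at the same saddle point? The first stop is a barrier that comes to 20.0 kcal/mol in electronic energy with zero-point energy above the separated molecules at ωB97M-V/def2-TZVP//B3LYP-D3(BJ)/def2-SVP in the gas phase. The enthalpy of activation is the enthalpy of the saddle point minus that of the separated molecules, which brings in the thermal energy of motion. For this quantity you find a barrier that comes to 19.8 kcal/mol in enthalpy above the separated molecules at ωB97M-V/def2-TZVP//B3LYP-D3(BJ)/def2-SVP in the gas phase.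

And free energy? Here you meet a barrier that comes to 31.2 kcal/mol in free energy (harmonic, 1 atm) above the separated molecules at ωB97M-V/def2-TZVP//B3LYP-D3(BJ)/def2-SVP in the gas phase. Next, the treatment of the low modes changes, and you read a barrier that comes to 32.7 kcal/mol in free energy (low modes after Grimme, 1 atm) above the separated molecules at ωB97M-V/def2-TZVP//B3LYP-D3(BJ)/def2-SVP in the gas phase. What about the standard state? The harmonic treatment gives a barrier that comes to 29.3 kcal/mol in free energy (harmonic, 1 M) above the separated molecules at ωB97M-V/def2-TZVP//B3LYP-D3(BJ)/def2-SVP in the gas phase. The treatment of the low modes gives a barrier that comes to 30.8 kcal/mol in free energy (low modes after Grimme, 1 M) above the separated molecules at ωB97M-V/def2-TZVP//B3LYP-D3(BJ)/def2-SVP in the gas phase.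

Where does the step lead? The path ends with a reaction energy that comes to -70.1 kcal/mol in electronic energy between the minima at the two ends of the path at ωB97M-V/def2-TZVP//B3LYP-D3(BJ)/def2-SVP in the gas phase. The same two minima give a reaction energy that comes to -69.2 kcal/mol in electronic energy between the minima at the two ends of the path at B3LYP-D3(BJ)/def2-SVP in the gas phase. The relaxed molecules give a reaction energy that comes to -74.5 kcal/mol in electronic energy between the separate, relaxed molecules of the two sides at ωB97M-V/def2-TZVP//B3LYP-D3(BJ)/def2-SVP in the gas phase. The blind forecast of -62.0 kcal/mol for the reaction energy in electronic energy between the separate, relaxed molecules of the two sides at ωB97M-V/def2-TZVP//B3LYP-D3(BJ)/def2-SVP in the gas phase turned out 12.5 kcal/mol too high.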